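Start with what sits where. In `C[C:9](C)=[O+:4][O-:5]`, C9 carries two methyl groups and is double-bonded to O4. O4 bears the formal plus charge and is joined to O5, which bears the formal minus charge. In `Fc1ccccc1C[SH:3]`, S3 carries H3 and a methylene group, and that methylene group links S3 to a benzene ring with a fluorine on the neighbouring ring carbon. The drawn product is `C[C:9](C)([O:4][OH:5])[S:3]Cc1ccccc1F`. There C9 keeps its two methyl groups and also holds S3 and O4, O4 stays joined to O5, and O5 carries the former H3. S3 keeps its methylene group, and no bond to the ring changes as drawn.

The step drawn here, read from left to right, is an addition of the S-H bond of a single thiol molecule across a carbonyl oxide, computed in the gas phase.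

Reading the two sides against each other, C9-S3 forms, O5-H3 forms and S3-H3 breaks. C9-O4 drops to a single bond, and O4 and O5 carry no formal charge in the product. H3 therefore moves from S3 to O5, and C9 takes on S3 as a new neighbour. That leaves three things to find out: where the transition state lies, how high it stands, and how the changing bonds move against one another.

In what comes, unless something else is named, an energy here is an electronic energy at B3LYP-D3(BJ)/def2-SVP in the gas phase and a barrier is counted from the complex of the two partners. In the same way, by bond order is meant the Wiberg bond order in the IAO basis.

Where on the path does the transition state lie? The transition state comes at 22% of the stretch of the path in which the bonds change. How far have the three forming and breaking bonds moved there, counted by bond order? The three forming and breaking bonds have made 30% of their change in bond order at the transition state, on average: by that measure (under 40% early, over 60% late) it is early; where it lies on the way, in per cent of the stretch, is another measure. How high is that transition state? The calculation gives a barrier that comes to 5.7 kcal/mol in electronic energy above the complex of the two partners at B3LYP-D3(BJ)/def2-SVP in the gas phase. Beside it stands a barrier that comes to 7.6 kcal/mol in electronic energy above the complex of the two partners at ωB97M-V/def2-TZVP//B3LYP-D3(BJ)/def2-SVP in the gas phase.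

The atoms to look at next are H3, O5 and S3, with C9 close by in the drawing of the step. 25% into the stretch of the path in which the bonds change, the electronic energy at B3LYP-D3(BJ)/def2-SVP in the gas phase stands at 4.8 kcal/mol above the complex of the two partners; C9-S3 is 2.70 Å long (bond order 0.32), O5-H3 is 1.22 Å long (0.47), S3-H3 is 1.68 Å long (0.47). Do O5-H3 and S3-H3 change together or one after the other? Along the path O5-H3 and S3-H3 change together. And where on the path does C9-S3 reach the middle of its change? C9-S3 is half changed at 34% of the stretch of the path in which the bonds change. The path runs in one stage.

Now turn to C9-S3, the new bond to sulfur, and to S3-H3, the bond that breaks. 97% into the stretch of the path in which the bonds change, the electronic energy at B3LYP-D3(BJ)/def2-SVP in the gas phase stands at 18.5 kcal/mol below the complex of the two partners; C9-S3 is 1.96 Å long (bond order 0.89), O5-H3 is 0.99 Å long (0.80), S3-H3 is 2.33 Å long (0.08). From the point at 97% of that stretch the energy has 9.5 kcal/mol yet to fall to the minimum at the product end of the path. The computed step has a reaction energy of -28.0 kcal/mol in electronic energy between the minima at the two ends of the path at B3LYP-D3(BJ)/def2-SVP in the gas phase.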